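Which bonds have to be made and broken in the step `C/[C:7]([OH:5])=[C:6](\O)[C:2](N)=O>>C[C:7]#[C:6]O.N[C:2](=O)[OH:5]`, and how high is its barrier? In this step a carbon-oxygen bond forms, a carbon-carbon bond breaks, a carbon-oxygen bond breaks and a carbon-carbon double bond becomes a triple bond; the steps of its class, steps that start from one molecule, taken from a public data set and computed anew, all share this pattern of bonds between the same elements. Membership goes by the changing bonds and by which of them share an atom, not by what else the molecule bears; the largest member has 10 non-hydrogen atoms.

The bond to be made is C2-O5; the bonds to be broken are C6-C2 and C7-O5, and C6-C7 rises to a triple bond. The reactant is a chain of four carbons, with a methyl group at its end on C7. C7 also bears the hydroxyl oxygen O5 and is joined by a double bond to C6. C6 bears a second hydroxyl group and the bond to C2. C2 is the carbon of an amide group, with a carbonyl oxygen and an amino group. As drawn, O5 and C2 stand on one side of the C6-C7 double bond, the methyl group and the hydroxyl group of C6 on the other. The reacting atoms C2, O5, C7 and C6 form a ring of four atoms at the saddle point. The one molecule gives two. In one product C6 and C7 are joined by the new triple bond, with the hydroxyl group on C6 and the methyl group on C7; in the other, O5 is a new hydroxyl group on C2, beside its carbonyl oxygen and amino group.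

In this class one molecule passes through the saddle point; its barriers here are measured from the minimum at the reactant end of the path, at B3LYP-D3(BJ)/def2-SVP, gas phase, on that level's own geometries and harmonic frequencies. To the electronic barrier is added the change in zero-point energy, the energy that a molecule's vibrations keep even at absolute zero. A correction of -3.5 kcal/mol leads from this step's barrier of 92.6 kcal/mol in electronic energy to 89.1 kcal/mol with zero-point energy. The class is counted over 78 steps: their median correction is -3.4 kcal/mol, and four in five of them fall between -4.2 kcal/mol and -2.4 kcal/mol; the step told here lies inside that range. For a further step of the class: its electronic barrier less 3.4 kcal/mol, margin 1.0 kcal/mol: enough in at least four of five counted steps. Here: 92.6 kcal/mol less 3.4 kcal/mol leaves 89.2 kcal/mol, against 89.1 kcal/mol computed: 0.1 kcal/mol apart, inside the margin.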